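`C[S@@:4](=[N:5]C(=O)C#N)[C:9](C)(C)[CH3:7]`

On the drawn structure the sulfur S4 carries a methyl group, a tert-butyl group joined through C9, and a double bond to N5. N5 in turn carries a carbonyl group with a cyano group on it. C7 is one of the three methyl carbons on C9, and H7 is one of its hydrogens. The reaction as drawn is `C[S@@:4](=[N:5]C(=O)C#N)[C:9](C)(C)[CH3:7]>>C[S:4][NH:5]C(=O)C#N.C[C:9](C)=[CH2:7]`. The step drawn here, read from left to right, is a syn elimination of a sulfilimine over five centres, the nitrogen taking the beta hydrogen, giving an alkene and a sulfenamide. On the right, the former H7 sits on N5, S4 keeps its methyl group and its link to N5, and C9 and C7 have left as the alkene `[CH2:7]=[C:9](C)C`. H7-N5 forms, H7-C7 breaks and C9-S4 breaks, S4-N5 drops to a single bond, and C7-C9 rises to a double bond.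

From the structures the forecaster reasoned that no intermediate was plausible. It argued that the hydrogen could not sit on nitrogen until the carbon-sulfur bond had given way, and it judged that a free tertiary cation would not be a minimum next to a basic nitrogen. The path should then run in one stage through one transition state. The forecaster thought that the tertiary carbon C9 would leave C9-S4 weak and easy to stretch, so that this bond should change before H7-N5. The forecaster argued that the carbonyl and cyano groups on N5 would make it a poor proton acceptor, and it expected H7-N5 to form later along the path. It pictured a cyclic transition state lying central between the two ends of the path. For the energy cost the forecaster reasoned that the weak base at N5 would raise it and that the tertiary carbon and the alkene would lower it.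

Now to the path itself. The level is B3LYP-D3(BJ)/def2-SVP in the gas phase, the energies are given in electronic energy and a barrier is counted from the minimum at the reactant end of the path, unless something else is named. Bond orders are Wiberg bond orders in the IAO basis.

Where on the path does the transition state lie? The transition state comes at 71% of the stretch of the path in which the bonds change. The bonds to watch there are H7-N5, H7-C7 and C9-S4: at 71% of the stretch of the path in which the bonds change, the electronic energy at B3LYP-D3(BJ)/def2-SVP in the gas phase is 21.2 kcal/mol above the minimum at the reactant end of the path, with H7-N5 at 1.47 Å (bond order 0.32), H7-C7 at 1.25 Å (0.57), C9-S4 at 2.58 Å (0.34).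

How high is the climb to that point? The calculation gives a 33.2 kcal/mol barrier in electronic energy above the minimum at the reactant end of the path at ωB97M-V/def2-TZVP//B3LYP-D3(BJ)/def2-SVP in the gas phase, and beside it stands a 21.2 kcal/mol barrier in electronic energy above the minimum at the reactant end of the path at B3LYP-D3(BJ)/def2-SVP in the gas phase. The blind forecast of 27.0 kcal/mol for the barrier in electronic energy above the minimum at the reactant end of the path at B3LYP-D3(BJ)/def2-SVP in the gas phase proved 5.8 kcal/mol too high.

How far have the three bonds come by then? The blind forecast that the transition state would be central holds: early or late is judged here by the bond orders: on average the three forming and breaking bonds have come 46% of their way at the transition state (early under 40%, late over 60%), which makes it central; the place on the way, in per cent of the stretch, is a second measure.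

Do H7-C7 and H7-N5 move as a pair? Along the path H7-C7 and H7-N5 change together. As for C9-S4 and H7-N5, the blind forecast that C9-S4 would change before H7-N5 along the path has the numbers leaning in its favour: they put C9-S4 ahead at the transition state, though not by enough on every measure for a firm call. The shape of the path: the forecast that the path would run in one stage holds: along the path the bonds change in one stage.

The atoms to look at next are H7, N5 and C9: at 99% of the stretch of the path in which the bonds change, the electronic energy at B3LYP-D3(BJ)/def2-SVP in the gas phase is 3.6 kcal/mol above the minimum at the reactant end of the path, with H7-N5 at 1.03 Å (bond order 0.81), H7-C7 at 1.88 Å (0.07), C9-S4 at 2.75 Å (0.06).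

At 99% of that stretch the path is not yet at its end: the energy there lies 11.4 kcal/mol above the minimum at the product end of the path. The step as a whole has a reaction energy that comes to -7.8 kcal/mol in electronic energy between the minima at the two ends of the path at B3LYP-D3(BJ)/def2-SVP in the gas phase.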